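`CCCCC[S:1]C.C[C:5](=[O:4])[O:8][OH:7]`

S1 of the sulfide carries a pentyl chain and a methyl group. In the peracid, O7 bears H7 and is joined to O8. O8 sits on C5, and C5 carries a methyl group and the carbonyl oxygen O4. The step as drawn is `CCCCC[S:1]C.C[C:5](=[O:4])[O:8][OH:7]>>CCCCC[S@@:1](C)=[O:7].C[C:5]([OH:4])=[O:8]`. The step drawn here, read from left to right, is an oxidation of a sulfide or thiophene at sulfur by a peracid. The barrier is computed for the neutral sulfide and the neutral peracid in the gas phase, so it gives no rate, and this step alone does not show how a sulfide compares with its sulfoxide. Read from the drawing, S1-O7 and H7-O4 form, and O7-H7 and O7-O8 break. C5-O4 drops to a single bond and O8-C5 rises to a double bond.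

From these structures one would expect the sulfur lone pair to attack O7 and push density onto it. The forecaster reasoned that the pentyl and methyl groups on S1 would make a reasonably good nucleophile. It judged that the methyl group on C5 would slightly weaken O7 as an electrophile and leave the barrier in the middle range. The forecaster argued that the heavy atoms would lead the sequence. It reasoned that S1-O7 would form ahead of the break of O7-H7 because the charge on O8 would become large only once O7-O8 was well broken. The forecaster concluded that a strongly exothermic step with a soft nucleophilic sulfur would have an early transition state. It reasoned that the lagging proton would finish its migration past the transition state and give the path two stages.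

Unless something else is named, barriers are counted from the complex of the two partners and given in electronic energy, in the gas phase, at B3LYP-D3(BJ)/def2-SVP. Bond orders are Wiberg bond orders in the IAO basis. Where on the path does the transition state lie? The transition state is reached at 36% of the stretch of the path in which the bonds change. The bonds to look at there are those around O7 and H7: at 36% of the stretch of the path in which the bonds change, the electronic energy at B3LYP-D3(BJ)/def2-SVP in the gas phase is 10.4 kcal/mol above the complex of the two partners, with S1-O7 at 2.18 Å (bond order 0.43), H7-O4 at 1.69 Å (0.13), O7-H7 at 1.00 Å (0.73), O7-O8 at 1.81 Å (0.52). On the position of this saddle point, the blind forecast that the transition state would be early holds: the four forming and breaking bonds have made 25% of their change in bond order at the transition state, on average: by that measure (under 40% early, over 60% late) it is early; where it lies on the way, in per cent of the stretch, is another measure.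

How high is the barrier? The calculation gives a barrier of 18.6 kcal/mol at ωB97M-V/def2-TZVP//B3LYP-D3(BJ)/def2-SVP in the gas phase, in electronic energy, above the complex of the two partners. The path's own energies give a barrier of 10.4 kcal/mol at B3LYP-D3(BJ)/def2-SVP in the gas phase, in electronic energy, above the complex of the two partners. The blind forecast of 13.0 kcal/mol for the barrier in electronic energy above the complex of the two partners at B3LYP-D3(BJ)/def2-SVP in the gas phase proved 2.6 kcal/mol too high.

Do the bonds change together or one after the other? Along the path H7-O4 and O7-H7 change together. Along the path O7-O8 changes before O7-H7. The blind forecast that S1-O7 would change before O7-H7 along the path holds: along the path O7-H7 lags behind S1-O7. In figures, S1-O7 reaches half of its change at 49% of the stretch of the path in which the bonds change, and O7-H7 reaches half of its change at 90% of that stretch. For the profile as a whole, the blind forecast that the path would run in two stages does not hold: the path runs in one stage.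

The next atom to look at is H7, on its way from O7 to O4: at 99% of the stretch of the path in which the bonds change, the electronic energy at B3LYP-D3(BJ)/def2-SVP in the gas phase is 17.7 kcal/mol below the complex of the two partners, with S1-O7 at 1.63 Å (bond order 1.05), H7-O4 at 1.12 Å (0.60), O7-H7 at 1.45 Å (0.26), O7-O8 at 2.32 Å (0.03). At 99% of that stretch the path is not yet at its end: the energy there lies 27.9 kcal/mol above the minimum at the product end of the path. The step as a whole has a -45.6 kcal/mol reaction energy at B3LYP-D3(BJ)/def2-SVP in the gas phase, in electronic energy, between the minima at the two ends of the path. The def2-SVP basis is too small for the bonds of oxidised sulfur. For steps of this kind the more reliable ωB97M-V/def2-TZVP puts the reaction energy about 10 kcal/mol lower than B3LYP-D3(BJ)/def2-SVP does, which would make it about -56 kcal/mol for this step.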